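A: Begin with what the forecaster could see: the two drawn sides of the step, `C[C:3](O[C:8](C)(O)[CH2:1][CH3:4])=[CH2:7]>>C[C:3]1([CH3:7])O[C:8]1(C)O.[CH2:4]=[CH2:1]`, the list of bonds that change, and the method. It saw no energy, no distance and no bond order.

B: Read the structures for me.

A: In `[CH2:7]=[C:3](C)O[C:8](C)(O)[CH2:1][CH3:4]` the carbon C8 carries a methyl group, a hydroxyl group, an ethyl group made of C1 and C4, and the ether oxygen that leads on to C3. The hydrogen H4 sits on C4, at the end of that ethyl group. C4-H4 breaks and C7-H4 forms. C8-C1 breaks, which sets free `C=C`. C8-C3 forms, so a three-membered ring with the ether oxygen closes in `CC1(C)OC1(C)O`.

B: What did the forecaster make of that?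

A: The forecaster reasoned that all of this happens in one act within a cramped cyclic arrangement. It reasoned that H4 is an unactivated primary alkyl hydrogen, so its shift should carry a large intrinsic cost. The substituents were expected to help only slightly. The forecaster concluded that the barrier should be very high.

B: And the look of the saddle point?

A: The forecaster thought the step should cost energy overall, so the transition state should be late. It expected C4-H4 to be substantially stretched there and C7-H4 to be fairly short already.

B: Then the geometry. Where is H4 between its two carbons?

A: The bond it leaves starts from a C4-H4 distance of 1.10 Å at the reactant end of the path. The optimised saddle point has a C4-H4 distance of 1.35 Å at the transition state. The forecast of 1.50 Å for C4-H4 came out 0.15 Å too long, which counts as a hit.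

B: And toward C7?

A: There the structure shows a C7-H4 distance of 1.43 Å. For this new bond, the forecast of 1.25 Å for C7-H4 came out 0.18 Å too short.

B: What about the carbon skeleton?

A: The same structure has a C8-C3 distance of 1.85 Å and a C8-C1 distance of 2.23 Å. The reacting atoms form a ring of six atoms.

B: How far have the bonds come in bond order?

A: A word on definitions: the charges are IAO charges and the bond orders are of Wiberg's kind, in the IAO basis, at B3LYP-D3(BJ)/def2-SVP. For the hydrogen transfer, C4-H4 has made 49% of its change in bond order at the transition state, and C7-H4 has made 45% of its change in bond order. For the skeleton, C8-C3 has made 49% of its change in bond order, and C8-C1 has made 60% of its change in bond order. Over the whole set, on average the four forming and breaking bonds stand at 51% of their change in bond order. The analysis also returns a synchronicity of 0.94 at the transition state.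

B: So where on the path does the saddle point lie?

A: The blind forecast that the transition state would be late does not hold: this is a central transition state.

B: That leaves the height. Under which convention?

A: Here the level is M06-2X/def2-TZVP//B3LYP-D3(BJ)/def2-SVP in the gas phase and the energies are given in electronic energy, unless something else is named; a barrier is counted from the minimum at the reactant end of the path. The calculation finds a barrier in electronic energy above the minimum at the reactant end of the path at M06-2X/def2-TZVP//B3LYP-D3(BJ)/def2-SVP in the gas phase that comes to 93.4 kcal/mol.

B: And against that value?

A: On the height, the blind forecast of 65.0 kcal/mol for the barrier in electronic energy above the minimum at the reactant end of the path at M06-2X/def2-TZVP//B3LYP-D3(BJ)/def2-SVP in the gas phase came out 28.4 kcal/mol too low.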